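The ring reactant `O=c1[cH:6][cH:1][cH:9][cH:2]o1` holds a ring oxygen and a carbonyl group. Its carbon C2 stands next to the ring oxygen, and its carbon C6 stands next to the carbonyl carbon. C2 and C6 are joined on one side through C9 and C1, and on the other through the ring oxygen and the carbonyl carbon. Each of C2, C9, C1 and C6 carries one hydrogen. The alkyne `[CH:5]#[C:8]c1ccco1` has a furan ring on C8, and its other alkyne carbon, C5, carries one hydrogen.

With the labels in place, the step is drawn as `O=c1o[cH:2][cH:9][cH:1][cH:6]1.c1coc([C:8]#[CH:5])c1>>O=C1O[C@H:2]2[CH:9]=[CH:1][C@@H:6]1[CH:5]=[C:8]2c1ccco1`. As drawn, from left to right, this step is a Diels-Alder reaction of a 2-pyrone with an alkyne.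

Two bonds form, C6-C5 and C2-C8. The new bonds join both alkyne carbons to the ring reactant, and the ester group bridges C2 and C6 in the drawn product. In that product C1-C9 rises to a double bond, and C6-C1 and C9-C2 each drop to a single bond. C5-C8 is drawn triple on the left and double on the right. Three things stay open: where the transition state lies on the way, how high it stands, and in what order the two new bonds change.

From here on the calculation speaks, and energies are given in electronic energy at B3LYP-D3(BJ)/def2-SVP in the gas phase, unless something else is named, and a barrier is counted from the complex of the two partners. Also, bond orders are Wiberg bond orders in the IAO basis.

Along the path, the atoms to watch are the two pairs that end up bonded, C6 with C5 and C2 with C8. 2% into the stretch of the path in which the bonds change, the electronic energy at B3LYP-D3(BJ)/def2-SVP in the gas phase stands at 13.8 kcal/mol above the complex of the two partners; C6-C5 is 2.61 Å long (bond order 0.06), C2-C8 is 2.67 Å long (0.05).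

Where along this stretch does the transition state lie? The transition state lies at 42% of the stretch of the path in which the bonds change.

How far have the two new bonds come at that saddle point? The two forming bonds have made 33% of their change in bond order at the transition state, on average: by that measure (under 40% early, over 60% late) it is early; where it lies on the way, in per cent of the stretch, is another measure.

Which of C6-C5 and C2-C8 has come further there? C6-C5 and C2-C8 are about equally far along at the transition state.

How high does the transition state stand? The calculation finds a barrier in electronic energy above the complex of the two partners at B3LYP-D3(BJ)/def2-SVP in the gas phase that comes to 24.4 kcal/mol. Beside that stands a barrier in electronic energy above the complex of the two partners at ωB97M-V/def2-TZVP//B3LYP-D3(BJ)/def2-SVP in the gas phase that comes to 27.3 kcal/mol.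

Do C6-C5 and C2-C8 change together along the path, or one after the other? Along the path C6-C5 and C2-C8 change together. In figures, C6-C5 is half changed at 52% of the stretch of the path in which the bonds change, and C2-C8 is half changed at 54% of that stretch. The path has a single stage.

The pairs C6 with C5 and C2 with C8 are the ones to look at once more. 97% into the stretch of the path in which the bonds change, the electronic energy at B3LYP-D3(BJ)/def2-SVP in the gas phase stands at 18.9 kcal/mol below the complex of the two partners; C6-C5 is 1.64 Å long (bond order 0.93), C2-C8 is 1.66 Å long (0.91). The point at 97% of that stretch is not the path's end: its energy stands 12.9 kcal/mol above the minimum at the product end of the path. The step comes with a -31.8 kcal/mol reaction energy in electronic energy between the minima at the two ends of the path at B3LYP-D3(BJ)/def2-SVP in the gas phase.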